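What does the step `COc1cccc([CH2:6][CH2:3][S@@:1](C)=[O:5])c1>>COc1cccc([CH:6]=[CH2:3])c1.C[S:1][OH:5]` do to its bonds, and what stands on each of its two sides?

The step drawn here, read from left to right, is a sulfoxide syn elimination.

On the left, C6 is a benzylic methylene carbon that bears H6 and an aryl ring, with a methoxy group meta to the chain. C3, its neighbour in the chain, is a methylene carbon bonded to S1. S1 is the sulfur of a sulfoxide group, with O5 as its oxygen and a methyl group as its second carbon substituent, and it is drawn as a stereocentre. The left side is one neutral molecule, and no formal charge is drawn on it.

On the right stand two neutral molecules. One is the alkene `[CH2:3]=[CH:6]c1cccc(OC)c1`, an aryl ring bearing a vinyl group made of C6 and C3. The other is methanesulfenic acid, `C[S:1][OH:5]`, a chain of methyl group, S1, O5 and H6.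

One bond is new on the product side: H6-O5 forms. Two bonds are gone: H6-C6 breaks and C3-S1 breaks. C6-C3, single on the left, rises to a double bond on the right. The sulfur-oxygen bond is drawn double on the left and single on the right, and the sulfur on the right has no stereo mark. H6 and O5, joined on the right, belong to one molecule on the left, linked through C6, C3 and S1.

Everything here is at B3LYP-D3(BJ)/def2-SVP in the gas phase, the geometries and harmonic frequencies too; in this class one molecule becomes two; both reaction energies are differences between the separate, relaxed molecules of the two sides, product side less reactant side.

A correction of -2.9 kcal/mol leads from this step's reaction energy of 12.1 kcal/mol in electronic energy to 9.2 kcal/mol with zero-point energy.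

Every vibration keeps some energy even at absolute zero, its zero-point energy; one molecule ends as two, so some vibrations have turned into free motion, and the product side holds less zero-point energy.

Leaving the class aside and counting all 8,144 computed steps in which one molecule becomes two, none larger than 24 non-hydrogen atoms, the middle one of the corrections is -3.8 kcal/mol; four in five stay between -5.0 kcal/mol and -2.4 kcal/mol; a step of an unknown class can go by this: take 3.8 kcal/mol off its electronic reaction energy, give or take 1.4 kcal/mol.

In this class by itself 93 steps are counted: a median correction of -2.9 kcal/mol, with four in five from -3.2 kcal/mol to -2.5 kcal/mol; this step lies inside that range.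

The reaction energy with zero-point energy of a further step of this class is estimated by its electronic reaction energy less 2.9 kcal/mol, the margin being 0.4 kcal/mol, that range's farthest reach from its median; both margins are on the correction between the two kinds of energy, neither on the level's own error.

The coarser rule, worked on this step, gives 8.3 kcal/mol where the calculation has 9.2 kcal/mol: 0.9 kcal/mol apart, inside the coarser rule's margin of 1.4 kcal/mol.

The class's rule on this step: 12.1 kcal/mol less 2.9 kcal/mol gives 9.2 kcal/mol, which is the computed value to the tenth; here the class's rule comes nearer. A basis as small as def2-SVP describes oxidised sulfur poorly. With the geometries unchanged, a better level, ωB97M-V/def2-TZVP, gives this step an electronic reaction energy of +19.1 kcal/mol.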